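Bonds to make and break in `C=[C:7]([C-:3]=[NH2+:2])[CH2:6]O>>C=[C:7]=[C:3]([NH2:2])[CH2:6]O`: make C6-C3, break C6-C7. In this step, as in every member of its class, a carbon-carbon bond forms, a carbon-carbon bond breaks, a carbon-carbon single bond becomes a double bond and a carbon-nitrogen double bond becomes a single bond; the members are steps that start from one molecule, all from a public data set and recomputed here. The sorting looks at the changing bonds and at which of them share an atom, at nothing beyond in the molecule; the members hold up to 10 non-hydrogen atoms.

The reactant is one open-chain molecule with four carbons, neutral overall. C7 is the branch point: a double bond to a terminal methylene, single bonds to C3 and C6. C6 is the carbon of a hydroxymethyl group, with two hydrogens and the hydroxyl group on it. C3 has no hydrogen; it carries a formal negative charge and a double bond to N2, and N2 carries a formal positive charge and two hydrogens. In the step the whole hydroxymethyl group shifts from C7 over to the neighbouring carbon C3. In the same step, C3-N2 drops to a single bond and C3-C7 rises to a double bond. New in the product is an allene unit, two double bonds in a row running from the terminal methylene through C7 to C3, and both formal charges are gone: C3 now bears an amino group and the hydroxymethyl group, and C7 bears only its two double bonds. At the saddle point three of the four labelled atoms form a ring, and the fourth lies outside it.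

Electronic energies in the gas phase, barriers from the minimum at the reactant end of the path; both levels on geometries from B3LYP-D3(BJ)/def2-SVP. This step's barrier is 42.9 kcal/mol at B3LYP/def2-SVP and 43.0 kcal/mol at B3LYP-D3(BJ)/def2-SVP: it moves by +0.1 kcal/mol. Of its class 137 steps are computed alike: for them that move has a median of +0.2 kcal/mol, and eight of ten lie between -0.4 kcal/mol and +0.6 kcal/mol: this step lies inside that span. The class's median move is small, +0.2 kcal/mol, so it is the allowance that counts; for a next step of this class computed alike, add the class's median to its barrier at B3LYP/def2-SVP and allow 0.6 kcal/mol either way for the barrier at B3LYP-D3(BJ)/def2-SVP: of the steps counted, eight of ten or more bear that out. Left as it stands, this step's 42.9 kcal/mol at B3LYP/def2-SVP lies 0.1 kcal/mol from its barrier at B3LYP-D3(BJ)/def2-SVP; the class's median added gives a sum of 43.1 kcal/mol, 0.1 kcal/mol away: within the allowance. This step belongs to the 137 steps counted.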